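`CC(=O)c1ccc([C@@:8]2(C(F)(F)F)[CH2:6][C:3](=O)[O:4]2)cc1`

C8 of `CC(=O)c1ccc([C@@:8]2(C(F)(F)F)[CH2:6][C:3](=O)[O:4]2)cc1` bears a trifluoromethyl group and an aryl ring with an acetyl group in the para position. Its other two bonds are ring bonds, one to the methylene carbon C6 and one to the oxygen O4. C3 is a carbonyl carbon joined to C6 and O4. The molecule is a four-membered lactone.

Which bonds can go? The ring can split along either of two pairs of opposite bonds. The loss of a ketene is written `CC(=O)c1ccc([C@@:8]2(C(F)(F)F)[CH2:6][C:3](=O)[O:4]2)cc1>>CC(=O)c1ccc([C:8](C(F)(F)F)=[O:4])cc1.O=[C:3]=[CH2:6]`. On this path C6-C8 and O4-C3 break, while C6-C3 and C8-O4 each rise to a double bond. The fragments are ketene, `C=C=O`, and a trifluoromethyl ketone, `CC(=O)c1ccc(C(=O)C(F)(F)F)cc1`.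

The loss of carbon dioxide is written `CC(=O)c1ccc([C@:8]2(C(F)(F)F)[CH2:6][C:3](=O)[O:4]2)cc1>>CC(=O)c1ccc([C:8](C(F)(F)F)=[CH2:6])cc1.O=[C:3]=[O:4]`. Here C6-C3 and C8-O4 break, while C6-C8 and O4-C3 each rise to a double bond. The fragments are carbon dioxide, `O=C=O`, and an alkene, `C=C(c1ccc(C(C)=O)cc1)C(F)(F)F`. The lactones drawn for the two paths are mirror images, but either enantiomer can take either path.

What would one expect from these structures? The forecaster reasoned that the loss of carbon dioxide would put positive charge at C8 and negative charge on the leaving fragment. The aryl ring should help with that positive charge, but the trifluoromethyl group and the acetyl group should fight it. The forecaster thought that the loss of a ketene would have to cleave a bond between two saturated carbons and would place its charges poorly. Ketene should also be a high-energy fragment next to carbon dioxide. The forecaster judged that the trifluoromethyl group would narrow the margin between the paths and would leave their order intact. The forecaster expected that the loss of carbon dioxide path would have the lower barrier, and it guessed a figure for the gap.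

Energies are given in electronic energy at ωB97M-V/def2-TZVP//B3LYP-D3(BJ)/def2-SVP in the gas phase, unless something else is named, and a barrier is counted from the reactant at its lowest located minimum. As to the order of the two paths, the blind forecast that the loss of carbon dioxide path would have the lower barrier holds: the barrier in electronic energy above the reactant at its lowest located minimum at ωB97M-V/def2-TZVP//B3LYP-D3(BJ)/def2-SVP in the gas phase on the loss of carbon dioxide path, 46.6 kcal/mol, is lower than that on the loss of a ketene path, 58.6 kcal/mol. The blind forecast of 10.0 kcal/mol for the gap by which the loss of carbon dioxide path would lie below the other, both barriers taken in electronic energy above the reactant at its lowest located minimum at ωB97M-V/def2-TZVP//B3LYP-D3(BJ)/def2-SVP in the gas phase, came out 2.0 kcal/mol too small, which counts as a hit.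

What do the two saddle points look like? Bond orders are Wiberg bond orders in the IAO basis, at B3LYP-D3(BJ)/def2-SVP. The optimised structure on the ketene route has lengths of 2.21 Å for C6-C8 and 1.84 Å for O4-C3 at the transition state of the loss of a ketene path. C6-C8 has covered 64% of the way to its product bond order, and O4-C3 has covered 61% of the way to its product bond order.

The structure on the carbon dioxide route has lengths of 1.73 Å for C6-C3 and 2.22 Å for C8-O4 at the transition state of the loss of carbon dioxide path. C6-C3 has covered 35% of the way to its product bond order, and C8-O4 has covered 82% of the way to its product bond order.

Which path comes out ahead of the two computed? The loss of carbon dioxide path is favoured over the loss of a ketene path, of the paths computed. The barrier in electronic energy above the reactant at its lowest located minimum at ωB97M-V/def2-TZVP//B3LYP-D3(BJ)/def2-SVP in the gas phase of the loss of a ketene path lies 12.0 kcal/mol above that of the loss of carbon dioxide path.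

How do the two breaking bonds of each path stand to one another? At the transition state of the loss of a ketene path, C6-C8 and O4-C3 are about equally far along. On the other route, C8-O4 is further along than C6-C3 at the transition state of the loss of carbon dioxide path.

Where on its path does each saddle point stand? The transition state of the loss of a ketene path is late, and the transition state of the loss of carbon dioxide path is central.

What happens once the fragments have parted? With both pairs of molecules separated and relaxed, the reaction energy in electronic energy between the separate, relaxed molecules of the two sides at ωB97M-V/def2-TZVP//B3LYP-D3(BJ)/def2-SVP in the gas phase on the loss of a ketene path, 32.6 kcal/mol, is higher than that on the loss of carbon dioxide path, -9.2 kcal/mol.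

One further comparison remains, taken with the functional and basis set of the geometries. There, the barrier in electronic energy above the reactant at its lowest located minimum at B3LYP-D3(BJ)/def2-SVP in the gas phase on the loss of carbon dioxide path, 38.5 kcal/mol, is lower than that on the loss of a ketene path, 53.0 kcal/mol.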